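`CN(C=O)[C:4](O)([OH:7])[CH3:9]>>CN(C=O)[C:4](O)=[O:7].[CH4:9]`

Of the bonds that form or break in this drawing, has the bond between the methyl carbon and the carbon bearing the two hydroxyl groups come furthest at the transition state?

The reactant `CN(C=O)[C:4](O)([OH:7])[CH3:9]` is a formamide whose nitrogen holds a methyl group and a carbon with two hydroxyl groups and a methyl group. The products are `CN(C=O)[C:4](O)=[O:7]`, with a carboxyl group on nitrogen, and methane, `[CH4:9]`. C9-H7 forms, while O7-H7 breaks and C4-C9 breaks.

For the methane and the carboxyl compound, at the product end of the path the product molecules lie side by side in one complex.

In the order reactant end of the path, transition state, product end, the bonds that change have these Wiberg orders (IAO basis, at B3LYP-D3(BJ)/def2-SVP): C9-H7 0.00, 0.29, 0.98; O7-H7 0.86, 0.43, 0.00; C4-C9 0.98, 0.32, 0.00; C4-O7 0.95, 1.14, 1.71.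

C4-C9 joins the methyl group to the carbon between the two oxygen atoms, and at the transition state C4-C9, which breaks, has gone through 68% of its change in bond order, the most among the bonds that form or break, and C9-H7, which forms, through 30%, the least.

The synchronicity at the transition state is 0.80: it is counted only over the bonds that form or break (C9-H7, O7-H7 and C4-C9), not over those that only change their order, and 1 would mean that all of them have gone through the same share of their change in bond order.

The IAO charges on the named atoms, at B3LYP-D3(BJ)/def2-SVP, in e, again at the reactant end of the path, the transition state and the product end: H7 0.34, 0.33, 0.14; O7 -0.54, -0.59, -0.49; C4 0.50, 0.61, 0.58; C9 -0.42, -0.71, -0.54.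

C9 is the methyl carbon that becomes the carbon of methane, and C9 is more negative at the transition state than at either end of the path: by 0.29 e than at the reactant end, by 0.17 e than at the product end.

C4 is bonded to the nitrogen, to both oxygen atoms and to that methyl group, and on the way to the transition state C4 has become more positive by 0.11 e: the largest such shift among the named atoms.

Reactant end of the path, transition state, product end: in that order, the sum of the Wiberg orders of the changing bonds that end at one atom: C9 (C9-H7 and C4-C9): 0.98, 0.61, 0.98, the transition state's the lowest of the three; C4 (C4-C9 and C4-O7): 1.93, 1.46, 1.71, the transition state's the lowest of the three.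

Of every 100 named atoms, in the steps computed for this set as this one was, that have two or more changing bonds and are more negative at the transition state than at either end of the path, the sum of these bonds' orders is lowest at the transition state, by 0.10 or more against both ends, in 95, neither lowest nor highest by that much in 5, and highest in 0; C9 is one of the 95 with the lowest sum at the transition state.

With H7 passing from O7 to C9 in a ring of four atoms at the transition state, the calculation gives a barrier of 70.5 kcal/mol in electronic energy above the minimum at the reactant end of the path at ωB97M-V/def2-TZVP//B3LYP-D3(BJ)/def2-SVP in the gas phase.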